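The forecaster could see the drawn structures and which bonds change, and it could see no number from the calculation. The step as drawn is `[cH:3]1[c:1]2c(C([C@H](Cc3ccc(cc3)O)CO2)=O)c(O)c([c:10]1[O:2][C:8](C)([CH:7]=[CH2:4])C)C>>c1c(O)ccc(c1)C[C@@H]1CO[C:1]2=C(C(O)=C(C)[C:10](=[O:2])[C@H:3]2[CH2:4][CH:7]=[C:8](C)C)C1=O`. This is the Claisen rearrangement of an allyl aryl ether.

Read it as you would read a scheme. In the reactant, O2 joins the ring carbon C10 to C8, a tertiary carbon that carries two methyl groups and the vinyl group made up of C7 and C4. C3 is the ring carbon with a hydrogen on it, and it sits between C10 and C1. C1 bears the ring oxygen of the fused ketone ring. Going to the product, C8-O2 breaks and C4-C3 forms. O2-C10 becomes double, and so does C7-C8. C4-C7 turns into a single bond, and C10-C3 and C3-C1 drop to single bonds as well. In the product, C3 is tetrahedral and carries a hydrogen and the chain of C4, C7 and C8.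

The forecaster reasoned that the step should cost the benzene ring its stabilisation, and that the transition state should carry much of that penalty. It reasoned that the two methyl groups on C8 should weaken the bond to O2. It thought that they should also help C8 bear the partial positive charge expected there. The forecaster expected these effects to bring the barrier below that of a plain allyl aryl ether. The forecaster thought that the ring oxygen on C1 and the hydroxyl group should make C3 more nucleophilic, and that the conjugated ketone should take some of that back. It expected a transition state looser than for a simple allyl ether, with cleavage of C8-O2 running ahead. It expected C8-O2 to be well stretched, since the tertiary centre should ease its cleavage. It expected C4-C3 to be long too, because C4 should be only beginning to bond to a ring carbon that should resist the change.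

Here the calculation comes in. Both geometries and energies come from a neural network potential named OrbMol v2. Barriers start from the path's first minimum, as gas-phase electronic energy, unless said otherwise. For the step as drawn, the calculation returns a 30.3 kcal/mol barrier. The blind forecast of 31.0 kcal/mol for the barrier was 0.7 kcal/mol too high. Beside it stands a reaction energy that comes to 1.2 kcal/mol from one end of the path to the other. The barrier rests on a single initial conformer.

Now the bonds. Bond orders are Wiberg values, by GFN2-xTB. Around C3 the calculation returns C10-C3 with a bond order of 1.17 in the transition structure and C3-C1 with a bond order of 1.28, along with O2-C10 with a bond order of 1.43. On the allyl side stand C7-C8 with a bond order of 1.36 and C4-C7 with a bond order of 1.53. The two bonds that break and form carry C8-O2 with a bond order of 0.28 and C4-C3 with a bond order of 0.29.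

The optimised structures have C8-O2 of length 1.46 Å at the path's reactant end and C8-O2 at 2.11 Å at the transition state. The guess of 2.40 Å for C8-O2 ended up 0.29 Å too long. The new bond shows a C4-C3 distance of 1.57 Å in the path's last minimum and C4-C3 at 2.22 Å in the transition structure. The guess of 2.45 Å for C4-C3 lay 0.23 Å too long. The potential stands in for ωB97M-V in def2-TZVPD. To agree with DFT on like steps, the energy of the saddle point was lowered by three tenths of a kcal/mol.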